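`CC/[N:9]=[C:3](\c1ccncc1)[N:6](C)[C:4](C)=O>>CC[N:9](/[C:3](c1ccncc1)=[N:6]/C)[C:4](C)=O`

`CC/[N:9]=[CH:3]/[N:6](C)[C:4](C)=O>>CC[N:9](/[CH:3]=[N:6]/C)[C:4](C)=O`

As drawn, from left to right, either reaction is a 1,3-shift of an acyl group between the two nitrogens of an amidine.

Same in both the 4-pyridyl member and the hydrogen member: the reactant is a neutral amidine built on the three-atom unit N9, C3, N6. N9 carries an ethyl group and is drawn double-bonded to C3. N6 is single-bonded to C3 and carries a methyl group and an acetyl group, whose carbonyl carbon is C4.

The bond changes are also shared. C4-N9 forms and C4-N6 breaks, so the acetyl group passes from N6 to N9 and C4 keeps its methyl group and its oxygen. Inside the amidine unit, N6-C3 rises to a double bond and C3-N9 drops to a single bond.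

One group differs, and it sits on C3. In the 4-pyridyl member, C3 carries a six-membered ring with one ring nitrogen, joined to C3 through the ring carbon opposite that nitrogen. In the hydrogen member, C3 carries a hydrogen atom. C3 is an end of neither C4-N9 nor C4-N6. It is bonded to N6 and N9, one end of each of those bonds, and stands two bonds from C4 on either side.

Each product is again a neutral amidine: N9 holds the ethyl and acetyl groups, N6 holds the methyl group, and C3 keeps the group it started with.

The level and the medium stay the same throughout: B3LYP-D3(BJ)/def2-SVP, in the gas phase; the two barriers have one kind of zero: the reactant at its lowest located minimum; both kinds of energy rest on the geometries computed at B3LYP-D3(BJ)/def2-SVP, and the harmonic frequencies are computed there too; two barriers that lie 1.0 kcal/mol or less apart count as too close to call; a zero-point-corrected energy holds the electronic energy and the zero-point energy of the harmonic vibrations.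

In electronic energy the calculation gives 30.6 kcal/mol for the 4-pyridyl member and 40.8 kcal/mol for the hydrogen member; the 4-pyridyl member's is the lower by 10.2 kcal/mol.

In the zero-point-corrected energy the barrier is 29.2 kcal/mol for the 4-pyridyl member and 38.9 kcal/mol for the hydrogen member: the two lie 9.7 kcal/mol apart, and the 4-pyridyl member has the lower barrier.

The change from electronic energy to the zero-point-corrected energy moves the 4-pyridyl member's barrier by -1.4 kcal/mol and the hydrogen member's by -1.9 kcal/mol: the gap (the hydrogen member's barrier less the 4-pyridyl member's) goes from +10.2 kcal/mol to +9.7 kcal/mol and so moves by 0.5 kcal/mol.

Across 71 counted pairs of 64 reactions in this class, the median size of a barrier's move is 1.7 kcal/mol, that of a gap's move 0.3 kcal/mol; 0.5 kcal/mol or less holds for eight of ten gaps; of the 50 pairs whose gap is called in electronic energy, the order is kept in the zero-point-corrected energy by 50, turned round by none and too close to call for none; this pair is one of those counted.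

As for a further pair of this class, the gap in electronic energy stands for the gap in the zero-point-corrected energy, give or take 0.5 kcal/mol in eight cases of ten; a single barrier is another matter: its median move, 1.7 kcal/mol, is at least twice the gap's, 0.3 kcal/mol; these numbers are on the change of the kind of energy alone, not on how true the harmonic treatment is.

Worked on this pair: a move of 0.5 kcal/mol, within the 0.5 kcal/mol that eight of ten keep; the pair's order holds: the 4-pyridyl member has the lower barrier in electronic energy and in the zero-point-corrected energy.

How often such an estimate holds was counted on some computed cases of the class; for further cases it may hold less often.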